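Bonds first, and here is the step you will read them from: `[RhH:4]<-1(<-[P](C)(C)c2ccccc2)(<-[C-]#[O+])(<-[C-:3]#[O+])<-[CH:1](Cn2c(n(c(s2)=O)Cc2ccccc2)=O)=[CH2:5]1>>[Rh:4]([C@@H:1]([CH3:5])Cn1c(=O)n(Cc2ccccc2)c(=O)s1)(<-[P](C)(c1ccccc1)C)(<-[C-:3]#[O+])<-[C-]#[O+]`. By the drawing, C5-H4 forms, and Rh4-H4 and Rh4-C5 break. What happens here is an insertion of an alkene into a rhodium-hydrogen bond that gives the branched alkyl. An arrow marks a ligand atom that lends electrons to the metal, and neighbouring carbons with arrows are held side-on as one unit. All the geometries and energies below come from one place. The origin of both energies and geometries is a neural network potential named OrbMol v2. What sits on the metal? In the starting complex Rh4 bears dimethylphenylphosphine and two carbon monoxide ligands. Beside these ligands lies the alkene C1-C5, and H4 sits directly on Rh4. From C1 a methylene carries a ring of sulfur, two nitrogens and two carbonyl carbons, and a benzyl group hangs from the ring's other nitrogen.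

The drawing leaves you some questions. Does the alkene start lined up with the hydrogen? At the start the alkene lies across the line from Rh4 to H4, so its turn is part of the climb. Were other arrangements around the metal tried? Forms with the ligands rearranged were not computed.

Now follow the atoms. Does H4 leave the metal early? In the reactant form Rh4-H4 is 1.57 Å, at the saddle point 1.63 Å. How far has it come toward its new partner? C5-H4 is 1.61 Å at the saddle and 1.09 Å in the product form. What about the two carbons still on the metal? At the saddle point Rh4-C5 comes to 2.28 Å, and at the saddle point Rh4-C1 reads 2.18 Å. And the bond between those carbons? At the transition state C1-C5 stands at 1.41 Å; it is 1.39 Å in the reactant form and 1.53 Å in the product form. Which angles frame the travelling hydrogen? At the transition state the angle C1-Rh4-H4 comes to 80°, and at the saddle point the angle Rh4-H4-C5 comes to 90°. Does a carbon monoxide ligand respond? Rh4-C3 goes from 1.93 Å in the reactant form to 1.98 Å in the transition structure.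

Now for the energies. OrbMol v2 imitates ωB97M-V/def2-TZVPD, and a small network trained at that level on similar steps corrected the electronic energies. Zero-point energy is missing from the electronic energies, while a hydrogen moves in this step. Gas-phase electronic energy is meant, counted from the first minimum. The climb from there takes a 15.0 kcal/mol barrier. A single starting conformer underlies the barrier. The end lies 6.2 kcal/mol below the start, and the product form faces a barrier that comes to 21.2 kcal/mol for the way back.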